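`C[C@:2](c1cccc(C#N)c1)([CH2:4][CH:3]=[CH2:7])[CH:5]=[CH2:8]`

Six atoms make up the ring in which the bonds change at the saddle point: C2, C5, C8, C7, C3 and C4, and its shape is a boat. Which step closes that ring of atoms? The reaction as drawn is `C[C@:2](c1cccc(C#N)c1)([CH2:4][CH:3]=[CH2:7])[CH:5]=[CH2:8]>>C/[C:2](c1cccc(C#N)c1)=[CH:5]/[CH2:8][CH2:7][CH:3]=[CH2:4]`.

As drawn, from left to right, this step is a Cope rearrangement.

What changes between the two sides? C7-C8 forms and C4-C2 breaks. C3-C4 rises to a double bond and C2-C5 rises to a double bond. C7-C3 drops to a single bond and C5-C8 drops to a single bond. In the reactant, C2 carries a methyl group, a cyanophenyl ring, an allyl arm through C4 and a vinyl arm through C5. In the product, the methyl group and the cyanophenyl ring stay on C2, and the chain runs from C5 through C8 and C7 to C3 and ends at C4.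

Where were the structures found? The saddle point and the minima on both sides were optimised at B3LYP-D3(BJ)/def2-SVP in gas phase, the geometry's own level. The levels B3LYP-D3(BJ)/6-31G(d), PBE0-D3(BJ)/def2-TZVP and ωB97X-D/def2-TZVP are single points on those structures. Three questions stay open. What does each of these levels do to the barrier, how high does the barrier stand at each, and what reaction energy does each give?

Unless something else is named, an energy here is an electronic energy at B3LYP-D3(BJ)/def2-SVP in the gas phase and a barrier is counted from the reactant at its lowest located minimum.

Start with the shifts. One basis set gives way to another, with the functional unchanged. Set against B3LYP-D3(BJ)/def2-SVP, B3LYP-D3(BJ)/6-31G(d)//B3LYP-D3(BJ)/def2-SVP moves the barrier, counted from the reactant at its lowest located minimum, by 0.5 kcal/mol: the two values count as about the same; both barriers are in electronic energy in the gas phase. Now functional and basis set both differ. Set against B3LYP-D3(BJ)/def2-SVP, PBE0-D3(BJ)/def2-TZVP//B3LYP-D3(BJ)/def2-SVP raises the barrier, counted from the reactant at its lowest located minimum, by 2.7 kcal/mol; both barriers are in electronic energy in the gas phase. One level remains. Set against B3LYP-D3(BJ)/def2-SVP, ωB97X-D/def2-TZVP//B3LYP-D3(BJ)/def2-SVP raises the barrier, counted from the reactant at its lowest located minimum, by 8.8 kcal/mol; both barriers are in electronic energy in the gas phase.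

How high, then, is the barrier itself? At the geometry's own level the calculation finds a barrier of 37.6 kcal/mol above the reactant at its lowest located minimum, in electronic energy at B3LYP-D3(BJ)/def2-SVP in the gas phase. Next, in the same order, comes a barrier of 37.1 kcal/mol above the reactant at its lowest located minimum, in electronic energy at B3LYP-D3(BJ)/6-31G(d)//B3LYP-D3(BJ)/def2-SVP in the gas phase. After that stands a barrier of 40.3 kcal/mol above the reactant at its lowest located minimum, in electronic energy at PBE0-D3(BJ)/def2-TZVP//B3LYP-D3(BJ)/def2-SVP in the gas phase. The last level brings a barrier of 46.4 kcal/mol above the reactant at its lowest located minimum, in electronic energy at ωB97X-D/def2-TZVP//B3LYP-D3(BJ)/def2-SVP in the gas phase.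

What separates the two ends of the path in energy? The geometry's own level assigns the step a reaction energy that comes to -6.1 kcal/mol between the reactant and the product, each at its lowest located minimum, in electronic energy at B3LYP-D3(BJ)/def2-SVP in the gas phase. Next comes a reaction energy that comes to -6.8 kcal/mol between the reactant and the product, each at its lowest located minimum, in electronic energy at B3LYP-D3(BJ)/6-31G(d)//B3LYP-D3(BJ)/def2-SVP in the gas phase. After that stands a reaction energy that comes to -6.1 kcal/mol between the reactant and the product, each at its lowest located minimum, in electronic energy at PBE0-D3(BJ)/def2-TZVP//B3LYP-D3(BJ)/def2-SVP in the gas phase. The last level brings a reaction energy that comes to -5.6 kcal/mol between the reactant and the product, each at its lowest located minimum, in electronic energy at ωB97X-D/def2-TZVP//B3LYP-D3(BJ)/def2-SVP in the gas phase.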